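Bonds to make and break in `C[C:2](=[CH2:4])[CH2:5][C:9](C)(C)[CH:1](C)N>>C[C:2]([CH3:4])=[CH2:5].C[C:1](N)=[C:9](C)C`: C4-H1 forms, while C1-H1 and C9-C5 break. The bonds that change in this step: a carbon-hydrogen bond forms, a carbon-carbon bond breaks, a carbon-hydrogen bond breaks, two carbon-carbon single bonds become double bonds and a carbon-carbon double bond becomes a single bond; the members of its class, steps that start from one molecule, drawn from two public data sets and recomputed here, share this pattern. The sorting looks at the changing bonds and at which of them share an atom, at nothing beyond in the molecule; the members hold up to 10 non-hydrogen atoms.

Notes on the drawing. The reactant `[CH2:4]=[C:2](C)[CH2:5][C:9](C)(C)[CH:1](C)N` is a neutral primary amine that also carries a terminal alkene, and no atom has a formal charge on either side of the arrow. Reading along the chain from the alkene end: C4 is the methylene end of the double bond to C2. C2 bears a methyl group and has a single bond to C5, a methylene carbon with two hydrogens. C5 is attached to C9, a quaternary carbon that bears two methyl groups and has no hydrogen. C9 is attached to C1, which carries a methyl group, the amino group and H1, its one hydrogen. H1 is the atom that moves here: it leaves C1 and ends up on C4, the alkene terminus. Cutting C9-C5 splits the skeleton in two, giving two product molecules from one reactant. At the saddle point the reacting atoms form a ring of six atoms: C1, H1, C4, C2, C5 and C9.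

One product is isobutene, `[CH2:5]=[C:2](C)[CH3:4]`: C2-C5 rises to a double bond, C4-C2 drops to a single bond, and C4 is now a methyl group. The other is an enamine, `C[C:9](C)=[C:1](C)N`: C1-C9 rises to a double bond between C1, with its methyl and amino groups, and C9, with its two methyl groups.

Geometries from B3LYP-D3(BJ)/def2-SVP; on them electronic energies in the gas phase, barriers from the minimum at the reactant end of the path. Between M06-2X/def2-TZVP and ωB97M-V/def2-TZVP this step's barrier moves by +1.3 kcal/mol: from 58.5 kcal/mol to 59.8 kcal/mol. Of its class 50 steps are computed alike: for them that move has a median of +1.3 kcal/mol, and eight of ten lie between -0.1 kcal/mol and +2.0 kcal/mol: this step lies inside that span. The class moves by +1.3 kcal/mol in the median, by less than its allowance; on a single step the median may help or not; the barrier at ωB97M-V/def2-TZVP of a next step computed alike is estimated by its barrier at M06-2X/def2-TZVP with the class's median added, give or take 1.4 kcal/mol: it held in eight of ten or more of these steps. Left as it stands, this step's 58.5 kcal/mol at M06-2X/def2-TZVP lies 1.3 kcal/mol from its barrier at ωB97M-V/def2-TZVP; the class's median added gives a sum of 59.8 kcal/mol, 0.0 kcal/mol away: within the allowance. The 50 steps counted include this step.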